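`N#Cc1ccc([C@@H:1]2[CH:2]=[CH:3][CH2:6][O:7][S@:4]2=O)cc1>>N#Cc1ccc(/[CH:1]=[CH:2]/[CH:3]=[CH2:6])cc1.O=[S:4]=[O:7]`

`COC[C@@H:1]1[CH:2]=[CH:3][CH2:6][O:7][S@:4]1=O>>COC/[CH:1]=[CH:2]/[CH:3]=[CH2:6].O=[S:4]=[O:7]`

The two reactions shown share their class: either one, taken from left to right as drawn, is a retro-hetero-Diels-Alder loss of sulfur dioxide from a sultine to a diene.

A single group separates the two structures: C1 bears a 4-cyanophenyl group in the 4-cyanophenyl member and a methoxymethyl group in the methoxymethyl member. On the left-hand side of each reaction stands one molecule, a six-membered ring whose members, in sequence, are C1, C2, C3, C6, O7 and S4, with a second oxygen on S4 outside the ring. On the right-hand side stand two molecules: an open chain of C1, C2, C3 and C6, which is the diene, and sulfur dioxide, built from S4, O7 and that second oxygen.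

For both members, two bonds of the ring are gone on the right-hand side: C1-S4 and C6-O7. The ring is therefore open at two places, and its atoms are divided between the two molecules. The double bond of the left-hand side, C2-C3, is a single bond on the right-hand side. C1-C2 and C3-C6 are double bonds there, and O7-S4, a single bond on the left-hand side, is a double bond in sulfur dioxide.

The changed group stands directly on C1 on both sides, an atom whose bonds change. On the left-hand side, C1 is the ring carbon bonded to S4; on the right-hand side, it is one end of the diene. In the 4-cyanophenyl member, a carbon of the benzene ring is bonded to C1, and the cyano group lies further off, at the opposite position of that ring. In the methoxymethyl member, a methylene carbon is bonded to C1, and the ether oxygen is the next atom along.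

Only the kind of energy changes; level and medium stay B3LYP-D3(BJ)/def2-SVP and the gas phase; lower means more negative or less positive, and a lower member is named only where the two differ by more than 1.0 kcal/mol; one definition serves both members: right-hand side less left-hand side, taken between the separate, relaxed molecules of the two sides; neither kind of energy has structures of its own: structures and harmonic frequencies are those of B3LYP-D3(BJ)/def2-SVP; free energy is meant at 298.15 K, with each molecule as an ideal gas at 1 atm; two product molecules have more free motion than the one reactant had, and only the free energy counts that gain of entropy.

The 4-cyanophenyl member has a reaction energy of 10.8 kcal/mol in electronic energy, the methoxymethyl member one of 15.2 kcal/mol: the 4-cyanophenyl member is lower in reaction energy by 4.4 kcal/mol.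

For the reaction energy in free energy the calculation returns -5.5 kcal/mol for the 4-cyanophenyl member and -1.7 kcal/mol for the methoxymethyl member; the two differ by 3.8 kcal/mol, with the 4-cyanophenyl member the lower.

The difference, the methoxymethyl member's reaction energy less the 4-cyanophenyl member's, is what a formal exchange would cost or give: the methoxymethyl member's reaction forwards together with the 4-cyanophenyl member's backwards.

The shifts from electronic energy to free energy are -16.3 kcal/mol (the 4-cyanophenyl member) and -16.9 kcal/mol (the methoxymethyl member); with its sign, the difference is +4.4 kcal/mol before and +3.8 kcal/mol after the change, 0.6 kcal/mol apart.

For this class the count runs over 240 pairs, which draw on 221 reactions: a pair's difference changes by a median of 0.4 kcal/mol, against 16.3 kcal/mol for a reaction energy alone, both as sizes; in eight pairs out of ten the change is 0.7 kcal/mol or less; a lower member can be named in electronic energy in 132 pairs: in free energy the same member is lower in 121, the other in none, and the call is too close in 11; this pair is part of that count.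

In the case of one more pair from this class, take the difference in free energy to be its value in electronic energy: within 0.7 kcal/mol of that value eight times out of ten; the ranking is kept in 121 of 132 ranked pairs; for a single reaction energy the median shift is 16.3 kcal/mol, two times the difference's 0.4 kcal/mol or more; the accuracy of the harmonic treatment is not what these counts test.

This pair: a change of 0.6 kcal/mol in the difference, within the 0.7 kcal/mol that covers eight pairs in ten; the ranking is the same both times: the 4-cyanophenyl member lies lower in electronic energy and in free energy.

How often such an estimate holds was counted on some computed cases of the class; for further cases it may hold less often.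

Oxidised sulfur needs a larger basis than def2-SVP. The electronic reaction energies are better taken from ωB97M-V/def2-TZVP, which on the same geometries gives +5.7 kcal/mol for the 4-cyanophenyl member and +8.7 kcal/mol for the methoxymethyl member.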